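Notes to self, reading the drawing for what sits at the reacting atoms: `O=[C:7]=[CH:8]Cl.FC(F)[CH:2]=[O:1]>>O=[C:7]1[C@@H:8](Cl)[C@@H:2](C(F)F)[O:1]1`. As drawn, from left to right, this step is a [2+2] cycloaddition of a ketene with a carbonyl compound to a beta-lactone.

The left-hand partner, `O=[C:7]=[CH:8]Cl`, is the ketene: a chlorine sits on C8, and C7 is the central carbon of the cumulated double bonds. The other partner, `[O:1]=[CH:2]C(F)F`, is an aldehyde with a difluoromethyl group on its carbonyl carbon C2, and O1 is its carbonyl oxygen. The product side holds a single molecule, `O=[C:7]1[O:1][C@H:2](C(F)F)[C@@H:8]1Cl`, a four-membered ring made of C7, C8, C2 and O1. Two bonds are new: C8-C2 joins the chlorine-bearing carbon of the ketene to the aldehyde carbon, and C7-O1 joins the central ketene carbon to the aldehyde oxygen. C8-C7 drops to a single bond. C2-O1 drops to a single bond as well. In the product, C8 and C2 are both drawn as stereocentres, with a configuration specified at each.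

Geometries, harmonic frequencies and energies are all computed at B3LYP-D3(BJ)/def2-SVP in the gas phase; in this class two molecules become one; both reaction energies are differences between the separate, relaxed molecules of the two sides, product side less reactant side; free energies are for ideal gases at 298.15 K, each species at 1 atm. This step has an electronic reaction energy of -40.6 kcal/mol; in free energy it stands at -22.4 kcal/mol: a correction of +18.2 kcal/mol. +14.7 kcal/mol is the entropy term by itself: two freely moving molecules have become one, which trades translation and rotation for vibration; beside the entropy term stands +3.5 kcal/mol of zero-point energy and thermal enthalpy. For the 22,021 computed steps of whatever class in which two molecules become one, the largest with 28 non-hydrogen atoms, the corrections centre on a median of +18.1 kcal/mol, with four in five between +16.1 kcal/mol and +19.7 kcal/mol; a step of an unknown class can go by this: add 18.1 kcal/mol to its electronic reaction energy, give or take 2.0 kcal/mol. That margin comes from the classes counted, most of them cycloadditions, and does not hold for every class: many steps that join two molecules add only about 15 kcal/mol. Among 383 counted steps of this class the median correction is +18.2 kcal/mol; +17.1 kcal/mol to +19.0 kcal/mol holds four in five; the step told here stands inside that range. On a further step of the class the estimate of the reaction energy in free energy is its electronic reaction energy plus 18.2 kcal/mol, give or take 1.1 kcal/mol, that range's farthest reach from its median; the two margins come from how far the corrections scatter; the error of the level itself is in neither. On this step the coarser rule gives -22.5 kcal/mol against -22.4 kcal/mol computed: 0.1 kcal/mol apart, inside the coarser rule's margin of 2.0 kcal/mol. With the class's median, -40.6 kcal/mol plus 18.2 kcal/mol, the estimate for this step, -22.4 kcal/mol, meets the computed value to the tenth; here the class's rule comes nearer.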